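Take the bonds first. In `CC(=O)c1cnc[c:5]([N:8]=[N+:7]=[N-:6])[n:2]1>>CC(=O)c1cnc[c:5]2[n:8][n:7][n:6][n:2]12` one bond has to be made, N2-N6, and none has to be broken as the structures are drawn. The step drawn here, read from left to right, is an azide-tetrazole ring closure.

Read the left side with me. You see a six-membered ring with two nitrogens across from each other, and N2 is one of them. C5 is the ring carbon next to N2, and it carries the azide chain: N8 sits on C5, N7 stands in the middle with the formal plus charge, and N6 at the tip has the formal minus charge. On the other side of N2 you find the ring carbon that bears the acetyl group. Now count the atoms from N2 along the chain: C5, N8, N7, N6. So closing N2-N6 ties the tip of the chain back to the ring.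

Turn to the right side. The product has a five-membered ring of four nitrogens and one carbon, fused onto the six-membered ring, and the formal charges are gone. The acetyl group is drawn the same on both sides.

That is all the drawing tells you, so now we walk the path from the reactant end. Keep in mind the setting, unless another is named: electronic energy, B3LYP-D3(BJ)/def2-SVP, the gas phase, with a barrier measured from the minimum at the reactant end of the path. Keep in mind too that by bond order is meant the Wiberg bond order in the IAO basis, by charge the IAO charge.

Put your eye on N2 and N6. 1% of the way along the stretch of the path in which the bonds change, the electronic energy at B3LYP-D3(BJ)/def2-SVP in the gas phase lies 14.4 kcal/mol above the minimum at the reactant end of the path; N2-N6 measures 2.43 Å (bond order 0.09).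

How high is the pass? It comes out as a barrier that comes to 22.2 kcal/mol in electronic energy above the minimum at the reactant end of the path at B3LYP-D3(BJ)/def2-SVP in the gas phase, and beside it stands a barrier that comes to 21.5 kcal/mol in electronic energy above the minimum at the reactant end of the path at ωB97M-V/def2-TZVP//B3LYP-D3(BJ)/def2-SVP in the gas phase.

Where does the transition state lie on the way? 53% of the stretch of the path in which the bonds change lies before the transition state.

Now the bonds at that same point: how do you class this transition state? Judged by how far the bond change has come at the transition state, 40% (under 40% early, over 60% late), the transition state is central; the per cent of the stretch says where it lies on the way, which is another measure.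

At which point of the stretch does N2-N6 reach its midpoint? N2-N6 is half changed at 61% of the stretch of the path in which the bonds change. Along the path the bonds change in one stage.

Back to N2-N6, then, on the far side of the pass. 74% of the way along the stretch of the path in which the bonds change, the electronic energy at B3LYP-D3(BJ)/def2-SVP in the gas phase lies 19.2 kcal/mol above the minimum at the reactant end of the path; N2-N6 measures 1.69 Å (bond order 0.80).

The path goes on beyond the point at 74% of that stretch: the energy there is still 13.8 kcal/mol above the minimum at the product end of the path. The calculation finds a reaction energy that comes to 5.4 kcal/mol in electronic energy between the minima at the two ends of the path at B3LYP-D3(BJ)/def2-SVP in the gas phase.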